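A: The problem as set. Given the rearrangement `C/[N:7]=[C:5](/N)[C:8](=O)[NH:2]N>>C[N:7]1[C:8](=O)[C@@:5]1(N)[NH:2]N`, how high is the barrier, and what is the reaction energy? For the convention: barriers are counted from the reactant as the data set optimised it on its own; unless something else is named they are given in electronic energy, in the gas phase, at B3LYP-D3/TZVP. The energies are the RGD1 data set's own, at B3LYP-D3/TZVP; the set assigned the saddle point to this reaction with a trained classifier and reports no path followed from it at a DFT level; bond orders and charges are ours, at B3LYP-D3(BJ)/def2-SVP on the data set's geometries.

B: Read me the structures before anything else.

A: The reactant `C/[N:7]=[C:5](/N)[C:8](=O)[NH:2]N` is an open chain. C5 carries a double bond to N7, an amino group and the carbonyl carbon C8. C8 in turn holds the hydrazino nitrogen N2. In the product `C[N:7]1[C:8](=O)[C@@:5]1(N)[NH:2]N` the atoms N7, C8 and C5 make a three-membered ring that keeps the carbonyl group, and N2 now sits on C5.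

B: Which bonds, then?

A: C8-N7 forms and closes the ring. N2-C5 forms. N2-C8 breaks. C5-N7 drops to a single bond. The reacting atoms N2, C5, N7 and C8 make a ring of four atoms at the saddle point.

B: What would one guess for that saddle point from the drawings alone?

A: The forecaster pictured N2 bridging the two carbons. It reasoned that N2 would keep partial bonding to both, so the breaking bond should be stretched only a little beyond a single bond. For the ring closure the forecaster assumed a nitrogen lone pair attacking a carbonyl carbon with its pi system still largely intact. It reasoned that building two new bonds around a small ring should hold the nucleophile off, so this contact was expected to be long.

B: And the geometry itself?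

A: The optimised saddle point has lengths of 1.83 Å for N2-C5 and 1.50 Å for C8-N7 and 1.78 Å for N2-C8 at the transition state. On the breaking bond: the forecast of 1.75 Å for N2-C8 came out 0.03 Å too short, which counts as a hit. On the ring closure: the forecast of 1.95 Å for C8-N7 came out 0.45 Å too long.

B: So the closing bond deserves a look in terms of bonding. Define your terms.

A: Here by bond order is meant the Wiberg bond order in the IAO basis, by charge the IAO charge, at B3LYP-D3(BJ)/def2-SVP on the data set's geometries. The calculation gives a C8-N7 bond order of 0.81 at the transition state, and C8-N7 stands at 65% of its change in bond order. For the migrating nitrogen it gives an N2-C5 bond order of 0.47 and an N2-C8 bond order of 0.48.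

B: Comparing the two new bonds?

A: At the transition state, N2-C5 is less advanced than C8-N7. For the former double bond the calculation gives a C5-N7 bond order of 1.12 at the transition state.

B: Now the height. What did the forecaster argue?

A: The forecaster reasoned that the small ring would be costly. It thought that the reactant would give up the conjugation of its amidine unit and its hydrazide linkage, so the product should lie above the reactant and the saddle point above that. It judged that the donating amino and methyl groups could not make up for this. It expected the barrier of a one-step rearrangement with large electronic reorganisation and no ionic stabilisation.

B: And the calculation?

A: It gives a barrier of 105.9 kcal/mol in electronic energy at B3LYP-D3/TZVP in the gas phase (above the reactant as the data set optimised it on its own). On that figure: the blind forecast of 58.0 kcal/mol for the barrier in electronic energy at B3LYP-D3/TZVP in the gas phase (above the reactant as the data set optimised it on its own) came out 47.9 kcal/mol too low.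

B: Where does the product stand?

A: The calculation gives a reaction energy of 47.7 kcal/mol in electronic energy at B3LYP-D3/TZVP in the gas phase (between the molecules of the two sides, each as the data set optimised it on its own).

B: And for the back reaction?

A: It gives a reverse barrier of 58.2 kcal/mol in electronic energy at B3LYP-D3/TZVP in the gas phase (above the product as the data set optimised it on its own).

The answer: a barrier of 105.9 kcal/mol in electronic energy at B3LYP-D3/TZVP in the gas phase (above the reactant as the data set optimised it on its own); a reaction energy of 47.7 kcal/mol in electronic energy at B3LYP-D3/TZVP in the gas phase (between the molecules of the two sides, each as the data set optimised it on its own).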